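In `CO[B:2](OC)[CH2:6]/[CH:5]=[CH:3]/Cl.[CH2:7]=[O:4]>>CO[B:2](OC)[O:4][CH2:7][C@H:3](Cl)[CH:5]=[CH2:6]`, the bonds C3-C7 and B2-O4 have to be made and the bond C6-B2 has to be broken. The step drawn here, read from left to right, is an allylboration of an aldehyde. The boronate ester `CO[B:2]([CH2:6]/[CH:5]=[CH:3]/Cl)OC` has B2 bonded to two methoxy groups and to the methylene carbon C6. C6 is attached to C5, and C5 is double-bonded to C3, which bears a chlorine atom and one hydrogen. The aldehyde `[CH2:7]=[O:4]` is formaldehyde, with C7 double-bonded to O4 and carrying two hydrogens. Alongside the bonds that are made and broken, C3-C5 drops to a single bond, O4-C7 drops to a single bond, and C5-C6 rises to a double bond. At the saddle point the reacting atoms B2, O4, C7, C3, C5 and C6 form a ring of six atoms, a boat. The product `[CH2:6]=[CH:5][C@@H:3](Cl)[CH2:7][O:4][B:2](OC)OC` is a borate ester with a terminal vinyl group on C3: B2 now bears three oxygen atoms, and C3, a stereocentre as drawn, bears chlorine, hydrogen, C5 and the methylene carbon C7. One level throughout, B3LYP-D3(BJ)/def2-SVP, gas phase, geometries and harmonic frequencies included; in this class two molecules meet at the saddle point; each barrier is taken from the separated molecules. The energy that vibrations keep at absolute zero, the zero-point energy, differs between starting point and saddle point: that difference is added to the electronic barrier. For this step the calculation gives 4.7 kcal/mol in electronic energy and 7.0 kcal/mol with zero-point energy: its correction is +2.3 kcal/mol. Four in five of 56 counted steps of the class show a correction from +1.4 kcal/mol to +2.4 kcal/mol, median +1.9 kcal/mol; this step's correction lies inside that range. An estimate for a further step of the class: its electronic barrier and 1.9 kcal/mol on top, give or take 0.5 kcal/mol; at least four counted steps in five bear that out. For this step the sum is 6.6 kcal/mol, the computed barrier 7.0 kcal/mol: a gap of 0.4 kcal/mol, inside the margin.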